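`C=[C:7]1[O:5][C:6](=O)[C@@:4]1(C)C(F)(F)F`

As drawn, a methylene end sits on C7, and a methyl group and a trifluoromethyl group sit on C4: `C=[C:7]1[O:5][C:6](=O)[C@@:4]1(C)C(F)(F)F>>C=[C:7]=[C:4](C)C(F)(F)F.O=[C:6]=[O:5]`. As drawn, from left to right, this step is a loss of carbon dioxide from a 4-alkylidene beta-lactone to an allene. The reactant `C=[C:7]1[O:5][C:6](=O)[C@@:4]1(C)C(F)(F)F` contains a four-membered ring made of C4, C6, O5 and C7. C6 is the carbonyl carbon of this ring, with a double bond to an oxygen outside the ring and single bonds to O5 and C4. C7 has single bonds to O5 and C4 and a double bond to the methylene carbon. C4 is a stereocentre in the reactant. Two bonds break: C4-C6 and O5-C7. C6-O5 rises to a double bond, and C6 with its two oxygens makes up the product `O=C=O`. C4-C7 rises to a double bond. In the product `C=[C:7]=[C:4](C)C(F)(F)F`, C7 stands between two carbon-carbon double bonds, one to the methylene carbon and one to C4. There, C4 is a doubly bonded carbon and no stereocentre. Every barrier is taken from the reactant at its lowest located minimum; all barriers rest on electronic energies from B3LYP-D3(BJ)/def2-SVP; nothing was optimised in a solvent model: the gas-phase geometries are kept, and the energy in such a model is computed on them as they are. In the gas phase this step's barrier is 48.4 kcal/mol; in a conductor-like polarizable continuum model of toluene it is 47.0 kcal/mol, and the shift is -1.4 kcal/mol. In the class as counted, 60 steps, the same change of medium shifts the barrier by -1.1 kcal/mol in the median, and by -1.9 kcal/mol to -0.2 kcal/mol in eight of ten; this step belongs to those counted and lies within that span. When a further step of the class is taken up, take 1.1 kcal/mol off the value in the gas phase, and the result estimates that step's barrier in the conductor-like model of toluene, plus or minus 0.9 kcal/mol, the span's greatest distance from the median; what the margin covers is the shift's spread among the counted steps, not a model's error; at 0.9 kcal/mol the margin is over half of the median's 1.1 kcal/mol: the rule says which way the barrier shifts rather than how far. This step's barrier by the rule is 48.4 kcal/mol less 1.1 kcal/mol, which is 47.3 kcal/mol, beside 47.0 kcal/mol computed in the conductor-like model of toluene, so that 0.3 kcal/mol lies between the two, inside the margin; with nothing taken off the gap would be 1.4 kcal/mol.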